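The bonds to be made and lost stand in the drawn reaction, `C[N+:4](=[CH2:9])[N-:2]C(=O)C(F)(F)F.CO/[CH:8]=[CH:6]/C>>CO[C@H:8]1[N:2](C(=O)C(F)(F)F)[N:4](C)[CH2:9][C@@H:6]1C`. The step drawn here, read from left to right, is a 1,3-dipolar cycloaddition of an azomethine imine to an alkene. The new bonds on the product side are C9-C6, from the methylene end of the azomethine imine to the methyl-bearing carbon of the alkene, and N2-C8, from the acylated nitrogen to the methoxy-bearing carbon of the alkene. C9-N4 drops to a single bond, and C6-C8 drops to a single bond. Every atom of both reactants stands in the one product. The azomethine imine is an overall neutral molecule with two formal charges: N4 carries the positive charge and N2 the negative charge. N4 bears a methyl group and is double-bonded to C9, which carries two hydrogens. N2 is bonded to N4 and bears the trifluoroacetyl group, with the carbonyl carbon of that group attached to N2. The alkene is a methyl ether of a propenol, drawn trans: C8 bears the methoxy group, through its oxygen, and one hydrogen, and C6 bears the methyl group and one hydrogen. The product is a neutral pyrazolidine, a saturated five-membered ring of two nitrogens and three carbons, with no formal charge on any atom. The ring runs through N2, N4, C9, C6 and C8. C8 is now bonded to both the methoxy oxygen and a ring nitrogen. C8 and C6 are adjacent stereocentres, with their configurations as drawn. All energies are electronic energies in the gas phase; each reaction energy is taken between the separate, relaxed molecules of the two sides; both levels are run on one set of geometries, from B3LYP-D3(BJ)/def2-SVP. This step's reaction energy reads -45.8 kcal/mol at M06-2X/def2-TZVP and -49.3 kcal/mol at ωB97M-V/def2-TZVP: a shift of -3.5 kcal/mol. Within the class, over 238 counted steps, the shift has its median at -2.9 kcal/mol; -3.4 kcal/mol to -2.3 kcal/mol holds eight of ten; among those counted, this step lies under that span. For a further step of this class, the reaction energy at ωB97M-V/def2-TZVP is estimated as the one at M06-2X/def2-TZVP less 2.9 kcal/mol; 0.6 kcal/mol is the margin, as far as that span reaches from the median; that margin is on the change of level alone. Worked on this step, -45.8 kcal/mol less 2.9 kcal/mol makes -48.7 kcal/mol, against -49.3 kcal/mol at ωB97M-V/def2-TZVP; the two values lie 0.6 kcal/mol apart, inside the margin; a step beyond the span's end nearer the median can still lie inside the margin, which is the span's longer side.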